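A: Take the drawing: `C[Si](C)(C)Oc1ccc(-[c:5]2[n:9][s:8][c:4](=O)[o:6]2)s1>>C[Si](C)(C)Oc1ccc([C:5]#[N+:9][S-:8])s1.O=[C:4]=[O:6]`. C5 carries a thiophene ring with a trimethylsiloxy group on it. C5 is also joined to N9 and O6, while C4 is joined to S8 and O6 and carries a carbonyl oxygen.

B: What becomes of that ring?

A: The step drawn here, read from left to right, is a loss of carbon dioxide from a 1,3,4-oxathiazol-2-one to a nitrile sulfide.

B: Which bonds go?

A: C5-O6 breaks and S8-C4 breaks. C4-O6 rises to a double bond, and C5-N9 rises to a triple bond.

B: What would one expect from the structures for the energy of the products?

A: The forecaster reasoned that carbon dioxide would be a very stable fragment to leave. It thought the nitrile sulfide would be a high-energy dipole. The forecaster concluded that the electronic reaction energy would be uphill.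

B: And the barrier?

A: The forecaster reasoned that rings of this kind would need strong heating to release carbon dioxide. It argued that the siloxy-bearing thiophene would lower the barrier by stabilising the dipole.

B: How high is it, then?

A: Barriers are counted from the reactant at its lowest located minimum; unless something else is named they are given in electronic energy, in the gas phase, at ωB97M-V/def2-TZVP//B3LYP-D3(BJ)/def2-SVP. The calculation finds a barrier of 40.2 kcal/mol in electronic energy above the reactant at its lowest located minimum at ωB97M-V/def2-TZVP//B3LYP-D3(BJ)/def2-SVP in the gas phase. The blind forecast of 32.0 kcal/mol for the barrier in electronic energy above the reactant at its lowest located minimum at ωB97M-V/def2-TZVP//B3LYP-D3(BJ)/def2-SVP in the gas phase lies 8.2 kcal/mol under the calculated value.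

B: Now the other kinds of energy, beginning with the vibrational zero point.

A: Next comes a barrier of 38.1 kcal/mol in electronic energy with zero-point energy above the reactant at its lowest located minimum at ωB97M-V/def2-TZVP//B3LYP-D3(BJ)/def2-SVP in the gas phase. Then stands a barrier of 38.6 kcal/mol in enthalpy above the reactant at its lowest located minimum at ωB97M-V/def2-TZVP//B3LYP-D3(BJ)/def2-SVP in the gas phase.

B: What is the free energy of activation?

A: It is the free-energy difference between the transition state and the reactant, the quantity that enters a rate expression. The harmonic treatment yields a barrier of 36.8 kcal/mol in free energy (harmonic, 1 atm) above the reactant at its lowest located minimum at ωB97M-V/def2-TZVP//B3LYP-D3(BJ)/def2-SVP in the gas phase. Its counterpart in the other standard state is a barrier of 36.8 kcal/mol in free energy (harmonic, 1 M) above the reactant at its lowest located minimum at ωB97M-V/def2-TZVP//B3LYP-D3(BJ)/def2-SVP in the gas phase. Treating the low modes after Grimme gives a barrier of 37.3 kcal/mol in free energy (low modes after Grimme, 1 atm) above the reactant at its lowest located minimum at ωB97M-V/def2-TZVP//B3LYP-D3(BJ)/def2-SVP in the gas phase. Keeping those modes and taking the other standard state leaves a barrier of 37.3 kcal/mol in free energy (low modes after Grimme, 1 M) above the reactant at its lowest located minimum at ωB97M-V/def2-TZVP//B3LYP-D3(BJ)/def2-SVP in the gas phase.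

B: From where else can the count start?

A: From the end of the path itself, which gives a barrier of 40.2 kcal/mol in electronic energy above the minimum at the reactant end of the path at ωB97M-V/def2-TZVP//B3LYP-D3(BJ)/def2-SVP in the gas phase.

B: Where does the step lead?

A: The calculation reports a reaction energy in electronic energy between the minima at the two ends of the path at ωB97M-V/def2-TZVP//B3LYP-D3(BJ)/def2-SVP in the gas phase that comes to 17.7 kcal/mol. A second figure is a reaction energy in electronic energy between the minima at the two ends of the path at B3LYP-D3(BJ)/def2-SVP in the gas phase that comes to 8.1 kcal/mol. The products apart show a reaction energy in electronic energy between the separate, relaxed molecules of the two sides at ωB97M-V/def2-TZVP//B3LYP-D3(BJ)/def2-SVP in the gas phase that comes to 22.0 kcal/mol. The blind forecast of 9.0 kcal/mol for the reaction energy in electronic energy between the separate, relaxed molecules of the two sides at ωB97M-V/def2-TZVP//B3LYP-D3(BJ)/def2-SVP in the gas phase lies 13.0 kcal/mol under the calculated value.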